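What is the barrier of this step, and which number goes by that name?

Start with what is drawn: `COC(=O)[CH:4]=[N+:9]=[N-:7].CCOC(=O)[C:3]#[CH:5]>>CCOC(=O)[C:3]1=[CH:5][C@H:4](C(=O)OC)[N:9]=[N:7]1`. In the first molecule, C4 carries one hydrogen and a methyl ester group and is bonded to N9, which is bonded to the end nitrogen N7. In the second, C3 carries an ethyl ester group and is triply bonded to C5, which carries one hydrogen. Two bonds form, C4-C5 and N7-C3, and the product has a five-membered ring.

The step drawn here, read from left to right, is a 1,3-dipolar cycloaddition of a diazo compound to an alkyne.

A blind forecaster reasoned that C4 would be the nucleophilic end of the dipole and C5 the electrophilic site of the triple bond. It thought that the ester on C4 would lower the donor ability of the dipole somewhat, and that the electron-poor alkyne would offset this. It argued that the ester on C3 would stabilise the partial negative charge developing on the way up. The forecaster concluded that these effects would keep the barrier down for two neutral closed-shell partners. For the energy of the whole step, the forecaster reasoned that two strong sigma bonds would replace one alkyne pi bond and the weak pi system of the diazo unit. It expected lost conjugation to trim the driving force a little, but mistakenly counted that loss at both esters, when the ester on C3 stays conjugated with the C3-C5 double bond.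

Now to the numbers. Unless something else is named, an energy here is an electronic energy at ωB97M-V/def2-TZVP on geometries from B3LYP-D3(BJ)/def2-SVP in the gas phase and a barrier is counted from the separated molecules. The climb to the saddle point comes out as a 14.6 kcal/mol barrier in electronic energy above the separated molecules at ωB97M-V/def2-TZVP//B3LYP-D3(BJ)/def2-SVP in the gas phase. The blind forecast of 13.0 kcal/mol for the barrier in electronic energy above the separated molecules at ωB97M-V/def2-TZVP//B3LYP-D3(BJ)/def2-SVP in the gas phase lies 1.6 kcal/mol under the calculated value and counts as a hit.

That is one kind of energy among several. Zero-point energy is the vibrational energy a molecule retains in its lowest vibrational state. With that term included, the calculation has a 15.4 kcal/mol barrier in electronic energy with zero-point energy above the separated molecules at ωB97M-V/def2-TZVP//B3LYP-D3(BJ)/def2-SVP in the gas phase. Enthalpy comes next, with a 15.1 kcal/mol barrier in enthalpy above the separated molecules at ωB97M-V/def2-TZVP//B3LYP-D3(BJ)/def2-SVP in the gas phase. Free energy brings a 27.2 kcal/mol barrier in free energy (harmonic, 1 atm) above the separated molecules at ωB97M-V/def2-TZVP//B3LYP-D3(BJ)/def2-SVP in the gas phase. The treatment of the low modes brings a 28.7 kcal/mol barrier in free energy (low modes after Grimme, 1 atm) above the separated molecules at ωB97M-V/def2-TZVP//B3LYP-D3(BJ)/def2-SVP in the gas phase. The standard state is the next choice, and here we find a 25.3 kcal/mol barrier in free energy (harmonic, 1 M) above the separated molecules at ωB97M-V/def2-TZVP//B3LYP-D3(BJ)/def2-SVP in the gas phase. Both choices at once give a 26.8 kcal/mol barrier in free energy (low modes after Grimme, 1 M) above the separated molecules at ωB97M-V/def2-TZVP//B3LYP-D3(BJ)/def2-SVP in the gas phase.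

Then there is the level of theory. Keeping the structures of the saddle point and of the minima on both sides as B3LYP-D3(BJ)/def2-SVP gave them, the barrier in electronic energy above the separated molecules in the gas phase is 11.1 kcal/mol at B3LYP-D3(BJ)/def2-SVP, 13.3 kcal/mol at B3LYP-D3(BJ)/def2-TZVP, 15.0 kcal/mol at ωB97X-D/6-311+G(d,p), 16.6 kcal/mol at ωB97X-D/def2-TZVP and 14.6 kcal/mol at ωB97M-V/def2-TZVP. Three of these can be set against the level that made the geometries. First, with B3LYP-D3(BJ)/def2-SVP as the reference, B3LYP-D3(BJ)/def2-TZVP//B3LYP-D3(BJ)/def2-SVP gives a barrier, counted from the separated molecules, that is 2.2 kcal/mol higher, in electronic energy in the gas phase. Next, with B3LYP-D3(BJ)/def2-SVP as the reference, ωB97X-D/6-311+G(d,p)//B3LYP-D3(BJ)/def2-SVP gives a barrier, counted from the separated molecules, that is 3.9 kcal/mol higher, in electronic energy in the gas phase. Finally, with B3LYP-D3(BJ)/def2-SVP as the reference, ωB97X-D/def2-TZVP//B3LYP-D3(BJ)/def2-SVP gives a barrier, counted from the separated molecules, that is 5.5 kcal/mol higher, in electronic energy in the gas phase.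

The medium comes last. For acetonitrile, the barrier, counted from the separated molecules, moves by 0.6 kcal/mol on the way from the gas phase into a conductor-like polarizable continuum model of acetonitrile, at B3LYP-D3(BJ)/def2-SVP, in electronic energy: the two values count as about the same; the barrier, counted from the separated molecules, moves by 0.3 kcal/mol on the way from the gas phase into the SMD (solvation model based on density) continuum model of acetonitrile, at B3LYP-D3(BJ)/def2-SVP, in electronic energy: the two values count as about the same. For toluene, the barrier, counted from the separated molecules, moves by 0.4 kcal/mol on the way from the gas phase into a conductor-like polarizable continuum model of toluene, at B3LYP-D3(BJ)/def2-SVP, in electronic energy: the two values count as about the same; the barrier, counted from the separated molecules, moves by 0.2 kcal/mol on the way from the gas phase into the SMD (solvation model based on density) continuum model of toluene, at B3LYP-D3(BJ)/def2-SVP, in electronic energy: the two values count as about the same.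

Where does the step lead? Its path ends on a reaction energy that comes to -44.4 kcal/mol in electronic energy between the minima at the two ends of the path at ωB97M-V/def2-TZVP//B3LYP-D3(BJ)/def2-SVP in the gas phase. The geometry level has a reaction energy that comes to -39.0 kcal/mol in electronic energy between the minima at the two ends of the path at B3LYP-D3(BJ)/def2-SVP in the gas phase. The relaxed molecules have a reaction energy that comes to -50.9 kcal/mol in electronic energy between the separate, relaxed molecules of the two sides at ωB97M-V/def2-TZVP//B3LYP-D3(BJ)/def2-SVP in the gas phase. The blind forecast of -42.0 kcal/mol for the reaction energy in electronic energy between the separate, relaxed molecules of the two sides at ωB97M-V/def2-TZVP//B3LYP-D3(BJ)/def2-SVP in the gas phase lies 8.9 kcal/mol over the calculated value.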